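The reactant `[CH2:2]=[C:1]([CH2:9][O:8][S@@:6](C)=O)C(C)(C)C` carries a tert-butyl group on C1, and C1 is the inner carbon of a terminal alkene whose outer end is the methylene carbon C2. C1 also bears the methylene carbon C9, which is bonded to O8, the oxygen that links the carbon frame to sulfur. S6 carries a methyl group and a second oxygen, drawn doubly bound, and its configuration is defined in the drawing. The product is `[CH2:9]=[C:1]([CH2:2][S:6](C)(=O)=[O:8])C(C)(C)C`. The step drawn here, read from left to right, is a [2,3] rearrangement of an allyl sulfinate to an allyl sulfone. C2-S6 forms, joining sulfur to the methylene end of the alkene, and C9-O8 breaks. C2-C1 drops to a single bond, and C1-C9 rises to a double bond. O8-S6 rises to a double bond. In the product, S6 bears two doubly bound oxygens and is attached to carbon through C2, and C9 is the new terminal methylene carbon. At the transition state, the reacting atoms form a ring of five atoms. Both barriers are electronic energies in the gas phase, counted from the reactant at its lowest located minimum, on geometries from B3LYP-D3(BJ)/def2-SVP. This step's barrier is 37.3 kcal/mol at M06-2X/def2-TZVP and 36.0 kcal/mol at ωB97M-V/def2-TZVP: it moves by -1.3 kcal/mol. In its class 98 steps are computed alike, median move -1.5 kcal/mol; the middle eight tenths reach from -1.9 kcal/mol to -1.1 kcal/mol: this step lies inside that span. Take the barrier at M06-2X/def2-TZVP of a next step computed alike and add the median of its class; the barrier at ωB97M-V/def2-TZVP should lie within 0.4 kcal/mol of that: it held in eight of ten or more of these steps. With no median added, this step's two barriers, 37.3 kcal/mol and 36.0 kcal/mol, are 1.3 kcal/mol apart; the sum with the median is 35.8 kcal/mol, 0.2 kcal/mol the distance left: within the allowance. This step is itself among the 98 steps counted.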